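`N#Cc1ccc(/[N:7]=[CH:8]/[C:2]2=[C:4]([CH3:1])CCC2)cc1`

Groups at the reacting atoms, as drawn: the methyl carbon C1 stands on the ring carbon C4, and N7 carries a phenyl ring with a cyano group para to it, in `N#Cc1ccc(/[N:7]=[CH:8]/[C:2]2=[C:4]([CH3:1])CCC2)cc1>>N#Cc1ccc([NH:7]/[CH:8]=[C:2]2/CCC[C:4]2=[CH2:1])cc1`.

As drawn, from left to right, this step is a [1,5] sigmatropic shift of hydrogen from a methyl group, cis to the imine carbon and facing the lone pair of nitrogen, to the nitrogen of a 1-azadiene, giving a dienamine.

The left molecule is an imine whose carbon, C8, stands on the ring carbon C2. Its ring double bond is C4-C2, and C1 carries H1 as one of its three hydrogens. The carbon ring on each side has five members. The chain C1, C4, C2, C8, N7 runs through five heavy atoms, with H1 at one end on the left and at the other end on the right. The right molecule is a secondary amine at N7, which now has three single bonds. It has two carbon-carbon double bonds, each outside the ring, one from C4 and one from C2. H1-N7 is the new bond on the product side, and H1-C1 is gone, leaving C1 as a methylene end. C1-C4 rises to a double bond and C4-C2 drops to a single bond. C2-C8 rises to a double bond and C8-N7 drops to a single bond.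

The class is one in which one molecule becomes another; a reaction energy here is the product side's energy less the reactant side's, taken between the reactant and the product, each at its lowest located minimum; the level is B3LYP-D3(BJ)/def2-SVP in the gas phase, for geometries and harmonic frequencies too; 298.15 K, every species an ideal gas at 1 atm. The electronic reaction energy of this step, 4.2 kcal/mol, becomes 5.5 kcal/mol in free energy: the correction amounts to +1.3 kcal/mol. By itself the entropy term is +0.6 kcal/mol: no molecule is gained or lost, so little free motion is traded for vibration or back; beside the entropy term stands +0.7 kcal/mol of zero-point energy and thermal enthalpy. Over 14,077 computed steps of every class in which one molecule becomes another (up to 26 non-hydrogen atoms), 0.0 kcal/mol is the median correction, and from -1.7 kcal/mol to +2.8 kcal/mol lie four in five; for a step whose class is not counted, that gives: the electronic reaction energy as it stands, margin 2.8 kcal/mol. Set apart as this class, 71 counted steps show a median correction of +1.2 kcal/mol, with +0.7 kcal/mol to +2.0 kcal/mol for four in five; this step's own correction lies inside that range. To estimate the reaction energy in free energy of a further step of this class, add 1.2 kcal/mol to its electronic reaction energy and allow 0.8 kcal/mol, that range's farthest reach from its median; a margin here is on the correction alone, not on the reaction energy's own accuracy. On this step the coarser rule adds nothing: 4.2 kcal/mol against 5.5 kcal/mol computed, 1.3 kcal/mol apart, inside the coarser rule's margin of 2.8 kcal/mol. The class's rule, worked likewise: 4.2 kcal/mol plus 1.2 kcal/mol gives 5.4 kcal/mol, 0.1 kcal/mol from the computed 5.5 kcal/mol, inside the class's margin of 0.8 kcal/mol; here the class's rule comes nearer.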